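What sits on the reacting atoms, as drawn in `COc1ccc([C:1](=[O:2])[N:8](C)[SiH3:4])cc1>>COc1ccc(/[C:1]([O:2][SiH3:4])=[N:8]\C)cc1`: C1 is the carbonyl carbon of an amide, double-bonded to O2 and single-bonded to N8, and its third neighbour is an aryl group. The aryl ring has six carbons and bears a methoxy group in the para position. N8 is the amide nitrogen. Besides C1 it carries a methyl group and a silyl group, whose silicon, Si4, bears three hydrogens. On the left, O2 has C1 as its one neighbour.

On the right, the same atoms are connected differently. O2 now has two neighbours, C1 and Si4. N8 also has two, C1 and the methyl group. C1 still has three neighbours: O2, N8 and the aryl group. Si4 still has its three hydrogens, but its fourth partner is now O2. Neither side carries a formal charge. One molecule goes in and one comes out, with the same atoms on both sides.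

The step drawn here, read from left to right, is a 1,3-shift of a silyl group from nitrogen to oxygen.

Now the bookkeeping, for when I come back to this. Four atoms take part: C1, O2, N8 and Si4. N8 and O2 both sit on C1, so the silyl group moves between two atoms attached to the same carbon. Si4-O2 forms. Si4-N8 breaks. N8-C1 rises to a double bond. C1-O2 drops to a single bond. That makes one bond formed, one broken and two changing order, all within this single drawn step. The carbonyl group of the left side is gone on the right, and C1 has its double bond to nitrogen in its place. The methyl group stays on N8, the aryl group stays on C1, and the methoxy group stays on the ring. None of the bonds in those three groups changes.

How far a bond has come means the share that it has made of its change in Wiberg bond order between the path's two ends; energies are electronic, at B3LYP-D3(BJ)/def2-SVP, in the gas phase, counted from the minimum at the reactant end of the path. 10.7 kcal/mol is the barrier, +4.8 kcal/mol the reaction energy. At the saddle point Si4-O2 measures 1.91 Å (bond order 0.47) and Si4-N8 measures 2.01 Å (bond order 0.47). There the two forming and breaking bonds have come 53% of their way on the mean; in its class, 120 steps computed alike, the median is 51% and eight of ten lie between 48% and 55%: this step lies inside that span. Halved at the median of their reaction energies, +4.6 kcal/mol, these steps show a median of 49% at the saddle points of the less uphill half and of 52% in the other half: 3 points apart, the less uphill half the less far along, but step by step the tie is weak (a correlation of +0.49 between reaction energy and progress; under +0.50): in this class the two halves do not part clearly; this step is of the more uphill half. Its class beside two others computed alike, in the order of their median reaction energies; each gives that median and the median of how far the bonds have come at the saddle points: a retro-Diels-Alder loss of carbon dioxide from the bicyclic adduct of a 2-pyrone and an alkyne, 247 steps: -53.1 kcal/mol, 39%; a ring closure of an N-acyl nitrile imine to a 1,3,4-oxadiazole, 97 steps: -31.8 kcal/mol, 16%; this step's class, 120 steps: +4.6 kcal/mol, 51%. A next step of this step's class has 4 points to allow for around the class's median: eight of ten or more of its steps keep within that. At the more reliable ωB97M-V/def2-TZVP the median reaction energy for the ring closure of an N-acyl nitrile imine to a 1,3,4-oxadiazole would be about -41 kcal/mol in place of -31.8 kcal/mol.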